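The forecaster thought first of an insertion: a charged ylide pushing its way into a carbon-hydrogen bond of a small alcohol. Keep that thought in mind while you look at the structures yourself. Here is the labelled reaction: `N/[N:7]=[NH+:1]\[CH2-:5].O[CH3:9]>>N[NH:7][NH:1][CH2:5][CH2:9]O`. To fix names, partner A is `[CH2-:5]/[NH+:1]=[N:7]\N`, which bears N1, C5 and N7, and partner B is `[CH3:9]O`, which bears H9 and C9. As drawn, C5 carries a formal negative charge and its neighbour N1 a formal positive one, and N7 is joined to N1 by a double bond. What has to happen? C9-C5 forms, N7-H9 forms, and C9-H9 breaks. The reacting atoms C5, N1, N7, H9 and C9 close a ring of five atoms at the transition state.

How did the forecaster get from there to a barrier? The forecaster reasoned that the carbon lone pair on C5 would attack C9 while H9 would move over to N7. It reasoned that the alcohol carbon would be a poor target for such an attack, and that its hydroxyl neighbour would help only mildly. The forecaster mistook the breaking bond to hydrogen, which is α to the hydroxyl oxygen, for an unactivated one, and argued that stretching it while joining two carbons that were not polarised toward each other should be costly. It thought that the reactivity of the ylide would take something off that cost. On geometry, the forecaster pictured a forming carbon-carbon bond that would still be long at the transition state, and it pictured a breaking bond to hydrogen that would be stretched to a middling degree. The forecaster judged that neither change would be close to complete, and it judged that the energy release expected from turning a charged species into a neutral one would leave the position of the transition state unshifted. Its guess for that position was central.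

Now turn to the optimised saddle point, and take the geometry before any energy. Where does the new carbon-carbon contact stand? The structure has C9-C5 measuring 2.55 Å at the transition state, and the path ends with C9-C5 measuring 1.53 Å at the product end of the path. On this distance, the blind forecast of 2.30 Å for C9-C5 at the transition state is 0.25 Å shorter than the calculated value. And the bond that has to give way? It starts as C9-H9 measuring 1.11 Å at the reactant end of the path, and the saddle point shows C9-H9 measuring 1.46 Å at the transition state. The forecast of 1.35 Å for C9-H9 is 0.11 Å shorter than the calculated value and counts as a hit. The hydrogen's new partner deserves a look as well: the computed geometry has N7-H9 measuring 1.24 Å.

How far has each bond come? You need a convention for that: the bond orders are of Wiberg's kind, in the IAO basis and the charges are IAO charges, at B3LYP-D3(BJ)/def2-SVP. By that count, C9-C5 has made 35% of its change in bond order at the transition state, while N7-H9 has made 57% of its change in bond order. For the breaking bond, C9-H9 has made 55% of its change in bond order. You can also ask for a single figure: on average the three forming and breaking bonds stand at 49% of their change in bond order. As to where the saddle point lies along the path, the blind forecast that the transition state would be central holds: the transition state is central.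

That leaves the energy, and again a convention comes before the number: energies are given in electronic energy at ωB97M-V/def2-TZVP//B3LYP-D3(BJ)/def2-SVP in the gas phase, unless something else is named, and a barrier is counted from the complex of the two partners. What does it cost to bend each molecule into shape? Here the 39.7 kcal/mol of electronic energy to distort partner A, the 34.5 kcal/mol of electronic energy to distort partner B and the electronic interaction energy of -33.2 kcal/mol between them add up to the barrier of 41.0 kcal/mol in electronic energy above the separated molecules at B3LYP-D3(BJ)/def2-SVP in the gas phase. The end of the path is reached with a -24.6 kcal/mol reaction energy in electronic energy between the minima at the two ends of the path at ωB97M-V/def2-TZVP//B3LYP-D3(BJ)/def2-SVP in the gas phase. How high is the climb from the complex? The calculation finds a barrier in electronic energy above the complex of the two partners at ωB97M-V/def2-TZVP//B3LYP-D3(BJ)/def2-SVP in the gas phase that comes to 54.3 kcal/mol. Set against that height, the blind forecast of 36.0 kcal/mol for the barrier in electronic energy above the complex of the two partners at ωB97M-V/def2-TZVP//B3LYP-D3(BJ)/def2-SVP in the gas phase lies 18.3 kcal/mol under the calculated value.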